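Which bonds does `C[C:8]#[N+:5][N-:9]c1ccccc1.C[C:3]#[C:4]C=O>>C[c:8]1[n:5][n:9](-c2ccccc2)[c:4](C=O)[c:3]1C` have to make and break, and what barrier does the calculation give for it?

Two bonds have to be made, C8-C3 and N9-C4, and no bond has to be broken outright. As drawn, from left to right, this step is a 1,3-dipolar cycloaddition of a nitrile imine to an alkyne.

Take the nitrile imine `C[C:8]#[N+:5][N-:9]c1ccccc1` from end to end. C8 carries a methyl group and stands in a triple bond to N5, which bears the formal positive charge. N5 is singly bonded to N9, which bears the formal negative charge and carries a phenyl group. The alkyne `C[C:3]#[C:4]C=O` has two carbons in its triple bond, and they differ in what they carry: C3 has a methyl group, and C4 has a formyl group, whose carbon-oxygen double bond is drawn unchanged on the right.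

The pairing as drawn joins the carbon end of the nitrile imine to the methyl-bearing alkyne carbon, C8 to C3, and the phenyl-bearing nitrogen to the formyl-bearing alkyne carbon, N9 to C4. The two triple bonds, C8-N5 and C3-C4, keep their atoms joined, and on the right each is a bond of a ring.

The product `C[c:8]1[n:5][n:9](-c2ccccc2)[c:4](C=O)[c:3]1C` has a new five-membered ring, made up of C8, N5, N9, C4 and C3, and it is drawn with no formal charges. The substituents stay where they were: methyl on C8 and on C3, phenyl on N9, formyl on C4, and N5 carries none.

Counted from the complex of the two partners: electronic energies, gas phase, geometries from B3LYP-D3(BJ)/def2-SVP throughout. From the separated molecules this step's barrier at B3LYP-D3(BJ)/def2-SVP reads 0.0 kcal/mol; they first bind to a complex 6.2 kcal/mol below them, and from that complex the barriers here are counted. The depth of the complex is no sharp number here: in a double-zeta basis close partners borrow each other's basis functions, and that lowers both the complex and the transition state by a few kcal/mol against the separated molecules. The barrier of this step: 6.2 kcal/mol at B3LYP-D3(BJ)/def2-SVP; 6.6 kcal/mol at B3LYP-D3(BJ)/def2-TZVP; the move, +0.4 kcal/mol. Its class, 153 steps computed alike, has a median of +0.8 kcal/mol for that change, with eight of ten from 0.0 kcal/mol to +1.3 kcal/mol: this step lies inside that span. In eight of ten or more of these steps the class's median, added to the barrier at B3LYP-D3(BJ)/def2-SVP, gave the barrier at B3LYP-D3(BJ)/def2-TZVP to within 0.8 kcal/mol: on a next step of the class computed alike allow for that much. For this step too the sum came within the allowance: 7.0 kcal/mol, 0.4 kcal/mol from its barrier at B3LYP-D3(BJ)/def2-TZVP; with nothing added the two barriers lie 0.4 kcal/mol apart; this step is itself among the 153 steps counted.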